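The reactant `O=[C:3]1[CH2:4][CH2:1][C@@H:6]1OC(F)(F)F` is a four-membered ring ketone. The carbonyl carbon C3 is flanked by the methylene carbon C4 and by the stereocentre C6, which carries the trifluoromethoxy group; the methylene carbon C1 closes the ring between C4 and C6. To reach `[CH2:4]=[C:3]=O` and `[CH2:1]=[CH:6]OC(F)(F)F`, C4-C1 breaks and C6-C3 breaks. C4-C3 rises to a double bond, and C1-C6 rises to a double bond as well.

From the structures one would expect a ring splitting in which the bond at the oxygen-bearing carbon stretches ahead of the other. The forecaster reasoned that positive character growing on C6 would be supported by a lone pair of the attached oxygen. It reasoned that negative character on the other side would spread onto the carbonyl oxygen. The forecaster thought that the trifluoromethyl group would weaken this support, so that the help to the barrier should be limited. The opening of the small ring was expected to ease the climb. The forecaster argued that two sigma bonds would be exchanged for two pi bonds, and it concluded that the fragments should lie above the closed ring in energy.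

A convention comes next: unless something else is named, an energy here is an electronic energy at ωB97M-V/def2-TZVP on geometries from B3LYP-D3(BJ)/def2-SVP in the gas phase, and a barrier is counted from the reactant at its lowest located minimum. For the height of the saddle point, the calculation gives a 56.9 kcal/mol barrier in electronic energy above the reactant at its lowest located minimum at ωB97M-V/def2-TZVP//B3LYP-D3(BJ)/def2-SVP in the gas phase. The blind forecast of 45.0 kcal/mol for the barrier in electronic energy above the reactant at its lowest located minimum at ωB97M-V/def2-TZVP//B3LYP-D3(BJ)/def2-SVP in the gas phase came out 11.9 kcal/mol too low. The balance between ring and fragments comes out as a reaction energy of 23.8 kcal/mol in electronic energy between the separate, relaxed molecules of the two sides at ωB97M-V/def2-TZVP//B3LYP-D3(BJ)/def2-SVP in the gas phase. On this second quantity, the blind forecast of 25.0 kcal/mol for the reaction energy in electronic energy between the separate, relaxed molecules of the two sides at ωB97M-V/def2-TZVP//B3LYP-D3(BJ)/def2-SVP in the gas phase came out 1.2 kcal/mol too high, which counts as a hit.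

The starting point of the count can also be the end of the path itself, and from there the computed value is a 56.9 kcal/mol barrier in electronic energy above the minimum at the reactant end of the path at ωB97M-V/def2-TZVP//B3LYP-D3(BJ)/def2-SVP in the gas phase. With the geometries kept and the level exchanged, the barrier in electronic energy above the reactant at its lowest located minimum in the gas phase, always with the saddle point and the minima on both sides as optimised at B3LYP-D3(BJ)/def2-SVP, comes to 52.3 kcal/mol at B3LYP-D3(BJ)/def2-SVP, 53.1 kcal/mol at B3LYP/6-31G(d), 52.1 kcal/mol at B3LYP-D3(BJ)/6-31G(d), 55.1 kcal/mol at M06-2X/def2-TZVP and 56.9 kcal/mol at ωB97M-V/def2-TZVP. The shifts are taken one level at a time. For the first of them, set against B3LYP-D3(BJ)/def2-SVP, B3LYP/6-31G(d)//B3LYP-D3(BJ)/def2-SVP moves the barrier, counted from the reactant at its lowest located minimum, by 0.8 kcal/mol, which counts as about the same, both in electronic energy in the gas phase. With the dispersion-corrected variant of that small basis, set against B3LYP-D3(BJ)/def2-SVP, B3LYP-D3(BJ)/6-31G(d)//B3LYP-D3(BJ)/def2-SVP moves the barrier, counted from the reactant at its lowest located minimum, by 0.2 kcal/mol, which counts as about the same, both in electronic energy in the gas phase. Set against B3LYP-D3(BJ)/def2-SVP, M06-2X/def2-TZVP//B3LYP-D3(BJ)/def2-SVP raises the barrier, counted from the reactant at its lowest located minimum, by 2.8 kcal/mol, both in electronic energy in the gas phase.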